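The forecaster had before it the two drawn structures, the list of bonds that change, and the level and medium of the calculation. It had no energy, no distance and no bond order. The reactant is `C=[CH:8][CH:9](O)[C:7](C)=[C:2]=O` and the product is `C=[CH:8][C:2](=O)/[C:7](C)=[CH:9]\O`. In the reactant the vinyl carbon C8 is bonded to C9, the carbon that bears the hydroxyl group, and C9 is bonded to C7, the methyl-bearing carbon of the ketene unit whose carbonyl carbon is C2. Between the two drawings C9-C8 breaks and C8-C2 forms. C9-C7 rises to a double bond, and C7-C2 drops to a single bond. The four reacting atoms C2, C7, C9 and C8 make up a four-membered ring at the transition state.

The forecaster reasoned that the vinyl group would shift with its bonding pair toward an electrophilic ketene carbon. It thought that C8 could therefore begin to bond to C2 while the old bond to C9 was still substantial. The forecaster argued that C9 would take on positive character as its bond to C8 loosened, and that the lone pair of the hydroxyl oxygen would stabilise this charge. A shift through a ring of four atoms was expected to be intrinsically demanding, and the forecaster held that the hydroxyl group and the ketene carbon should make the barrier easier than is typical for such a shift. The forecaster judged the product to be considerably more stable than the reactant, and from that it guessed a central transition state. The breaking bond was expected to be stretched, and the forming bond was expected to be the longer of the two.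

At the saddle point the calculation gives 1.73 Å for C8-C2 and 1.89 Å for C9-C8 at the transition state. For what follows on bonding, the charges are IAO charges and the bond orders are of Wiberg's kind, in the IAO basis, at B3LYP-D3(BJ)/def2-SVP on the data set's geometries. The calculation gives a bond order of 0.64 for C8-C2 at the transition state and a bond order of 0.52 for C9-C8. On how far each has come: C8-C2 has made 64% of its change in bond order, and C9-C8 has made 49% of its change in bond order. The charges the calculation gives are 0.17 e on C9 and 0.34 e on C2.

The question of height needs a convention: barriers are counted from the reactant as the data set optimised it on its own; unless something else is named they are given in electronic energy, in the gas phase, at B3LYP-D3/TZVP. The energies are the RGD1 data set's own, at B3LYP-D3/TZVP; the set assigned the saddle point to this reaction with a trained classifier and reports no path followed from it at a DFT level; bond orders and charges are ours, at B3LYP-D3(BJ)/def2-SVP on the data set's geometries. The calculation gives a barrier of 50.2 kcal/mol in electronic energy at B3LYP-D3/TZVP in the gas phase (above the reactant as the data set optimised it on its own). Between the two sides it gives a reaction energy of -21.7 kcal/mol in electronic energy at B3LYP-D3/TZVP in the gas phase (between the molecules of the two sides, each as the data set optimised it on its own). For the back reaction it gives a reverse barrier of 71.9 kcal/mol in electronic energy at B3LYP-D3/TZVP in the gas phase (above the product as the data set optimised it on its own).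

The verdicts can now be taken item by item. On the height: the blind forecast of 33.0 kcal/mol for the barrier in electronic energy at B3LYP-D3/TZVP in the gas phase (above the reactant as the data set optimised it on its own) came out 17.2 kcal/mol too low. On the forming bond: the blind forecast of 2.25 Å for C8-C2 at the transition state came out 0.52 Å too long. On the breaking bond: the forecast of 2.05 Å for C9-C8 came out 0.16 Å too long. On the position of the saddle point: the blind forecast that the transition state would be central holds: the saddle point is central.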